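Which bonds must be made and broken in `CC(=[C:2](C)[CH3:5])[N:4](C)N>>C/C(=[C-:2]\C)[N+:4](C)(N)[CH3:5]`, and how is the barrier of this step corrected? The bond C5-N4 forms and the bond C5-C2 breaks. Sorted by what happens to the bonds, this step stands with steps that start from one molecule, from two public data sets, recomputed at one level, in which likewise a carbon-nitrogen bond forms and a carbon-carbon bond breaks. Of a structure only the changing bonds, and which of them have an atom in common, decide on membership; 10 non-hydrogen atoms is the largest member's size.

The reactant `C[C:2]([CH3:5])=C(C)[N:4](C)N` is an open chain without a ring, built around one carbon-carbon double bond, and it carries no formal charge. One end of that double bond is C2, which bears two methyl groups. C5 is the carbon of one of these methyl groups and carries three hydrogens. The other end of the double bond is an unlabelled carbon that bears a methyl group and N4. C2 and N4 are thus joined through this unlabelled carbon. N4 is bonded to the unlabelled alkene carbon, to a methyl group and to an amino group, which gives the molecule a nitrogen-nitrogen single bond. In the product `C/[C-:2]=C(\C)[N+:4](C)([CH3:5])N` the methyl group of C5 stands on N4, which now bears a formal positive charge. C2 now bears one methyl group and a formal negative charge.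

Measured from the minimum at the reactant end of the path, the two barriers share one level, B3LYP-D3(BJ)/def2-SVP, which also gave geometries and harmonic frequencies; the gas counts as ideal, 1 atm, 298.15 K; in this class one molecule passes through the saddle point. To reach a free energy of activation the electronic barrier is corrected for zero-point energy, for thermal enthalpy and, through minus the temperature times its change, for entropy. For this step the calculation gives 99.9 kcal/mol in electronic energy and 97.6 kcal/mol in free energy: its correction is -2.3 kcal/mol. 250 steps of the class are counted: their median correction is -2.0 kcal/mol, and four of five run from -3.3 kcal/mol to -1.3 kcal/mol; this step's correction lies inside that range. To estimate a further step of this class, take 2.0 kcal/mol off its electronic barrier and expect to be within 1.3 kcal/mol, as for at least four in five counted steps. On this step the rule predicts 97.9 kcal/mol, the calculation finds 97.6 kcal/mol, 0.3 kcal/mol away, inside the margin.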